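`CC(=O)/[CH:4]=[N+:2](/C)[O-:5].C/[N:8]=[CH:3]/CC(F)(F)F`

Five atoms make up the ring in which the bonds change: C4, N2 and O5 of one molecule, C3 and N8 of the other. The reaction runs `CC(=O)/[CH:4]=[N+:2](/C)[O-:5].C/[N:8]=[CH:3]/CC(F)(F)F>>CC(=O)[C@@H:4]1[N:2](C)[O:5][C@@H:3](CC(F)(F)F)[N:8]1C`. The step drawn here, read from left to right, is a 1,3-dipolar cycloaddition of a nitrone to an imine.

Take the nitrone. C4 carries a hydrogen and an acetyl group and is double-bonded to N2. N2 carries a methyl group, bears the formal positive charge and is bonded to O5, which bears the formal negative charge. In the imine, N8 carries a methyl group and is double-bonded to C3, and C3 carries a hydrogen and a trifluoroethyl group.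

What has to change can be read off the drawing. The two ends of the chain C4, N2, O5 meet the two ends of the double bond between N8 and C3. Two bonds form: C4-N8 and O5-C3. C4-N2 drops to a single bond. N8-C3 drops to a single bond. In the drawn product, N2 is bonded to C4 and O5, C3 is bonded to O5 and N8, and N8 is bonded to C4, so a ring closes that holds the acetyl group on C4 and the trifluoroethyl group on C3. The transition state in the calculation is exo, with the acetyl carbonyl group s-trans to the reacting C4-N2 double bond.

Two conventions hold for everything that comes next. The level is B3LYP-D3(BJ)/def2-SVP in the gas phase, the energies are given in electronic energy and a barrier is counted from the complex of the two partners, unless something else is named. Bond orders are Wiberg bond orders in the IAO basis and charges are IAO charges.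

How far apart do C4 and N8 stand, and O5 and C3, where the stretch opens? 3% of the way along the stretch of the path in which the bonds change, the electronic energy at B3LYP-D3(BJ)/def2-SVP in the gas phase lies 10.9 kcal/mol above the complex of the two partners; C4-N8 measures 2.75 Å (bond order 0.04), O5-C3 measures 2.45 Å (0.07).

Where on that stretch does the transition state lie? The transition state is reached at 58% of the stretch of the path in which the bonds change.

How high is it? The calculation gives a barrier that comes to 24.9 kcal/mol in electronic energy above the complex of the two partners at B3LYP-D3(BJ)/def2-SVP in the gas phase. Beside it stands a barrier that comes to 25.6 kcal/mol in electronic energy above the complex of the two partners at ωB97M-V/def2-TZVP//B3LYP-D3(BJ)/def2-SVP in the gas phase.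

Is that saddle point early, central or late? Early or late is judged here by the bond orders: on average the two forming bonds have come 45% of their way at the transition state (early under 40%, late over 60%), which makes it central; the place on the way, in per cent of the stretch, is a second measure. Along the path the bonds change in one stage.

How do C4-N8 and O5-C3 stand beyond the saddle point? 75% of the way along the stretch of the path in which the bonds change, the electronic energy at B3LYP-D3(BJ)/def2-SVP in the gas phase lies 18.9 kcal/mol above the complex of the two partners; C4-N8 measures 1.90 Å (bond order 0.63), O5-C3 measures 1.70 Å (0.71). At 75% of that stretch the path is not yet at its end: the energy there lies 27.1 kcal/mol above the minimum at the product end of the path. The step has a reaction energy that comes to -8.2 kcal/mol in electronic energy between the minima at the two ends of the path at B3LYP-D3(BJ)/def2-SVP in the gas phase.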